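`Cc1cccc(C(=O)n2cc3c(n2)CCC(Br)(Br)[C:5]3=[O:7])c1.[IrH+:4]<-1<-2<-3<-45(<-[NH2:6]CC[N:1]5S(=O)(c5ccc(C)cc5)=O)<-[c-]5(C)[c]1(C)[c]4([c]3([c]25C)C)C`

On both sides of the step, the five-membered ring with its two nitrogens keeps the methylbenzoyl group, the six-membered ring fused to it keeps two bromines on one carbon, and Ir4 keeps its carbon ring along with N1 and N6. You asked what changes, then, and here is the step, a dibromo ketone meeting an iridium hydride: `Cc1cccc(C(=O)n2cc3c(n2)CCC(Br)(Br)[C:5]3=[O:7])c1.[IrH+:4]<-1<-2<-3<-45(<-[NH2:6]CC[N:1]5S(=O)(c5ccc(C)cc5)=O)<-[c-]5(C)[c]1(C)[c]4([c]3([c]25C)C)C>>Cc1cccc(C(=O)n2cc3c(n2)CCC(Br)(Br)[C@@H:5]3[OH:7])c1.[Ir+:4]<-1<-2<-3<-45([N:1](S(=O)(c6ccc(cc6)C)=O)CC[NH:6]5)<-[c-]5(C)[c]1([c]2(C)[c]4(C)[c]35C)C`. Coordinates and energies stem from a neural network potential named OrbMol v2. The ligands on Ir4 at the start include pentamethylcyclopentadienyl and a tosylated ethylenediamine. The whole is neutral, as the charges drawn on the metal and on its ring cancel. Now read the labels: H4 sits on Ir4 as the hydride, H6 sits on N6, and C5 carries O7 as the ketone of the six-membered ring. What happens here is a transfer of two hydrogens, one from iridium and one from nitrogen, to a carbonyl group. By the drawing, C5-H4 and O7-H6 form, and Ir4-H4 and N6-H6 break. The product side draws an alcohol beside the two bromines, with one handedness fixed at C5, and N6 keeps one hydrogen. Are the partners apart at either end? At the start and at the end the two molecules form a single complex. Do the two hydrogens travel in step, or does one lead? At this saddle point the hydride is the atom that moves, and the proton remains on nitrogen. Ir4-H4 is 1.59 Å in the starting form and 1.73 Å at the top of the barrier. C5-H4 is 1.46 Å at the top of the barrier and 1.09 Å in the final form. In the starting form N6-H6 is 1.02 Å, at the top of the barrier 1.04 Å. In the final form O7-H6 stands at 0.99 Å. The saddle-point length of O7-H6 is left out, as the method fixes it less well. What happens to the ketone link itself on the way? O7-C5 goes from 1.21 Å through 1.26 Å at the top of the barrier to 1.41 Å. How does iridium hold its nitrogens through all this? At the top of the barrier Ir4-N6 is 2.12 Å; it is 2.14 Å in the starting form and 1.98 Å in the final form. Ir4-N1 is 2.13 Å in the starting form, 2.13 Å at the top of the barrier and 2.02 Å in the final form. At what angles do the travelling hydrogens sit between their partners? The angle Ir4-H4-C5 is 144° at the top of the barrier, and the angle N6-H6-O7 measures 147° at the top of the barrier. How tall is the climb, and where does the step finish? OrbMol v2 imitates ωB97M-V/def2-TZVPD, and a small network taught at this level on similar steps corrected its electronic energies. Zero-point energy is missing from the electronic energies, while a hydrogen moves in this step. The measure is gas-phase electronic energy, from the first minimum. The path from ketone to alcohol passes over a 12.1 kcal/mol barrier. Only one starting arrangement and conformer of the partners was followed. The step ends 7.2 kcal/mol below its start.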